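Start with the diene, `C1CC12[CH:3]=[CH:8][CH:9]=[CH:1]2`. It is a five-membered ring, and C3-C8 and C9-C1 are its double bonds as drawn. C3 and C1 are the end carbons of the diene, and each of them is bonded to the one saturated carbon of the ring. That carbon is also a member of a cyclopropane, so a spiro three-membered ring stands right beside both reacting ends.

The other partner, `COC(=O)OC[CH:6]=[O:7]`, is an aldehyde. Its carbonyl carbon C6 bears one hydrogen and a methylene group, and that methylene carries a methyl carbonate through oxygen. O7 is the carbonyl oxygen.

Which bonds must change? The reaction as drawn is `C1CC12[CH:3]=[CH:8][CH:9]=[CH:1]2.COC(=O)OC[CH:6]=[O:7]>>COC(=O)OC[C@H:6]1[C@@H:3]2C3(CC3)[C@@H:1]([CH:9]=[CH:8]2)[O:7]1`. Two bonds form, C3-C6 and C1-O7, and the reacting atoms make a ring of six atoms at the transition state. From the drawn structures, C8-C9 rises to a double bond, while C3-C8, C9-C1 and C6-O7 each drop to a single bond. In the product, the carbon with the cyclopropane spans C1 and C3 as a one-carbon bridge.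

Does the fork lie in the bonds? Both paths make the same two bonds, and they go by their names. The endo path leads to `COC(=O)OC[C@@H]1O[C@@H]2C=C[C@H]1C21CC1` and the exo path to `COC(=O)OC[C@@H]1O[C@H]2C=C[C@@H]1C21CC1`.

What should separate them? The forecaster reasoned that the carbonate-bearing methylene on C6 was the one group that told the paths apart. In the exo path that methylene would point toward the one-carbon bridge. The forecaster pictured the cyclopropane ring as pushing a methylene group out over each face of the diene. A substituent leaning that way should meet a carbon-carbon bond and its hydrogens at close range. In the endo path the arm would lie over the diene and should be spared that contact. The forecaster expected that the endo path would have the lower barrier. It judged that the flexible arm could partly rotate away, and that the gap would stay limited.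

Unless something else is named, barriers are counted from the separated molecules and given in electronic energy, in the gas phase, at ωB97M-V/def2-TZVP//B3LYP-D3(BJ)/def2-SVP. The blind forecast that the endo path would have the lower barrier holds: the barrier in electronic energy above the separated molecules at ωB97M-V/def2-TZVP//B3LYP-D3(BJ)/def2-SVP in the gas phase on the exo path, 20.7 kcal/mol, is higher than that on the endo path, 19.0 kcal/mol. As for the size of the gap, the blind forecast of 1.5 kcal/mol for the gap by which the endo path would lie below the other, both barriers taken in electronic energy above the separated molecules at ωB97M-V/def2-TZVP//B3LYP-D3(BJ)/def2-SVP in the gas phase, came out 0.2 kcal/mol too small, which counts as a hit.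

Set directly against each other in the calculation, the barrier in electronic energy above the separated molecules at ωB97M-V/def2-TZVP//B3LYP-D3(BJ)/def2-SVP in the gas phase of the endo path lies 1.7 kcal/mol below that of the exo path. The endo path is favoured over the exo path, of the paths computed.

Do the products differ as well? Between the two bicyclic products, the reaction energy in electronic energy between the separate, relaxed molecules of the two sides at ωB97M-V/def2-TZVP//B3LYP-D3(BJ)/def2-SVP in the gas phase on the exo path, -10.9 kcal/mol, and that on the endo path, -10.9 kcal/mol, are about the same.

Next come the transition states. The charges are IAO charges and the bond orders are of Wiberg's kind, in the IAO basis, at B3LYP-D3(BJ)/def2-SVP. How far has each path come at its saddle point? The transition state is central in both paths. Now the two forming bonds, C3-C6 and C1-O7, each path in turn. At the endo transition state, C1-O7 is less advanced than C3-C6, and at the exo transition state, C1-O7 is less advanced than C3-C6.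

What of the charges and the bond changes, path against path? Here the two paths are about the same in the share of its change in bond order that C3-C6 has made, the share of its change in bond order that C1-O7 has made, the charge on C3, the charge on C1, the charge on C6 and the charge on O7, all at the transition state.

One comparison remains: the same two barriers from the method that built the geometries. The barrier in electronic energy above the separated molecules at B3LYP-D3(BJ)/def2-SVP in the gas phase on the exo path, 16.6 kcal/mol, is higher than that on the endo path, 15.2 kcal/mol.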